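In `COC[C@@:8]1(C)[O:3][O:1][O:6][CH2:4]1>>[O:6]=[CH2:4].COC/[C:8](C)=[O+:3]\[O-:1]`, the reacting carbon C8 carries a methyl group and a methoxymethyl group, and the reacting carbon C4 is a methylene carbon with two hydrogens. As drawn, from left to right, this step is a cycloreversion of a primary ozonide to a carbonyl oxide and a carbonyl compound. The reactant `COC[C@:8]1(C)[CH2:4][O:6][O:1][O:3]1` is a saturated five-membered ring: C8 and C4 are directly bonded, and the oxygen chain O3, O1, O6 joins C8 through O3 and C4 through O6. Two ring bonds break, C8-C4 and O1-O6, and the ring opens into two molecules. In formaldehyde, `[CH2:4]=[O:6]`, O6-C4 rises to a double bond. In the carbonyl oxide `COC/[C:8](C)=[O+:3]\[O-:1]`, C8-O3 rises to a double bond, O3 bears a formal positive charge, and the terminal oxygen O1 bears a formal negative charge. Barriers from the reactant at its lowest located minimum, in electronic energy, in the gas phase, on geometries optimised at B3LYP-D3(BJ)/def2-SVP. +1.2 kcal/mol: by so much this step's barrier moves from B3LYP-D3(BJ)/def2-SVP, 15.5 kcal/mol, to B3LYP-D3(BJ)/def2-TZVP, 16.7 kcal/mol. Eight of ten of the 31 steps of its class computed alike show a move between -0.2 kcal/mol and +1.3 kcal/mol, with a median of +0.5 kcal/mol: this step lies inside that span. The class's median move is small, +0.5 kcal/mol, so it is the allowance that counts; the barrier at B3LYP-D3(BJ)/def2-TZVP of a next step computed alike is estimated by its barrier at B3LYP-D3(BJ)/def2-SVP with the class's median added, give or take 0.8 kcal/mol: in the class itself that held for eight of ten or more of the steps. With no median added, this step's two barriers, 15.5 kcal/mol and 16.7 kcal/mol, are 1.2 kcal/mol apart; the class's median added gives a sum of 16.0 kcal/mol, 0.7 kcal/mol away: within the allowance. This step belongs to the 31 steps counted.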